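`CC(=O)[C:8]1([N+:4](=[O:9])[O-:2])CC[CH2:1]1`

Start with the bonds H1-O2, H1-C1 and C8-N4, and read them off this reaction: `CC(=O)[C:8]1([N+:4](=[O:9])[O-:2])CC[CH2:1]1>>CC(=O)[C:8]1=[CH:1]CC1.[N:4](=[O:9])[OH:2]`. The step drawn here, read from left to right, is a five-centre loss of nitrous acid from a nitroalkane. What is the reactant? You have a four-membered carbon ring, made up of C8, C1 and two unlabelled methylene carbons. C8 is a ring carbon with no hydrogen: it bears an acetyl group and a nitro group. The nitrogen of that group, N4, carries the formal positive charge; it is joined to O9 by a double bond and by a single bond to O2, the oxygen with the formal negative charge. C1 is a ring methylene next to C8, and H1 is one of its two hydrogens. What has to happen at these atoms? H1 passes from C1 to O2: H1-C1 breaks and H1-O2 forms. C8-N4 breaks as well, which parts the nitro group from the ring. And what is new in the products? C1-C8 rises to a double bond inside the four-membered ring, and N4 with its two oxygens and H1 makes up nitrous acid, which bears no formal charge. Gas phase, electronic energies, barriers from the reactant at its lowest located minimum; the geometries come from B3LYP-D3(BJ)/def2-SVP. From B3LYP/def2-SVP to B3LYP-D3(BJ)/def2-SVP this step's barrier goes from 46.2 kcal/mol to 46.9 kcal/mol: by +0.7 kcal/mol. Its class, 94 steps computed alike, has a median of +0.4 kcal/mol for that change, with eight of ten from -0.3 kcal/mol to +1.1 kcal/mol: this step lies inside that span. A small median move, +0.4 kcal/mol: the allowance is what to mind; what carries over to a next step computed alike is the barrier at B3LYP/def2-SVP plus the class's median, with an allowance of 0.7 kcal/mol, as an estimate of the barrier at B3LYP-D3(BJ)/def2-SVP: it held in eight of ten or more of these steps. Taken as it is, this step's barrier at B3LYP/def2-SVP misses the one at B3LYP-D3(BJ)/def2-SVP by 0.7 kcal/mol; with the median added the sum reads 46.6 kcal/mol and misses by 0.3 kcal/mol: within the allowance. This step does not belong to the 94 steps counted.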